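`COC(=O)[c:3]1[n:4][cH:6][cH:5][n:9][n:10]1.CO[C:7](C)=[CH2:2]`

C3-C2 and C5-C7 are the bonds to ask about in the reaction `COC(=O)[c:3]1[n:4][cH:6][cH:5][n:9][n:10]1.CO[C:7](C)=[CH2:2]>>COC(=O)[C@@:3]12[N:4]=[CH:6][C@@H:5]([N:9]=[N:10]1)[C@@:7](C)(OC)[CH2:2]2`.

As drawn, from left to right, this step is a Diels-Alder reaction of an azine with an alkene.

What is the azine? It is a six-membered ring of three nitrogens and three carbons. Round the ring run C3, N4, C6, C5, N9 and N10, and N10 closes back onto C3. C3 carries a methyl ester group and has N4 and N10 as its ring neighbours. C5 and C6 each carry one hydrogen, and C5 has N9 as its other ring neighbour.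

What is the alkene? Its double bond joins C2, a methylene end, to C7, which carries a methoxy group and a methyl group.

Which bonds are new on the product side? C3-C2 forms between the ester-bearing ring carbon and the methylene end. C5-C7 forms between a ring carbon that bears hydrogen and the carbon that bears the methoxy and methyl groups.

Which bonds are gone? No pair of atoms bonded on the left stands unbonded on the right. The change lies in the bond types. C2-C7 drops to a single bond. C3-N4, C3-N10, N9-C5 and C6-C5 each drop to a single bond, and N10-N9 and N4-C6 each rise to a double bond.

What is the product? It is one bicyclic molecule with C3 and C5 as its bridgeheads. Three bridges of two atoms each link them: N4 and C6, N10 and N9, and C2 and C7. C3 has four neighbours other than hydrogen: the ester carbon, N4, N10 and C2.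

The geometries come from B3LYP-D3(BJ)/def2-SVP and stay the same at both levels; electronic energies in the gas phase are used throughout; by reaction energy is meant the difference between the separate, relaxed molecules of the two sides. At M06-2X/def2-TZVP this step's reaction energy is -12.3 kcal/mol; at ωB97M-V/def2-TZVP it is -15.9 kcal/mol: the reaction energy shifts by -3.6 kcal/mol. Over 586 counted steps of this class, shifts run from -3.7 kcal/mol to -2.6 kcal/mol in eight cases of ten, with a median of -3.1 kcal/mol; this step, one of those counted, lies inside that span. Given a further step of the class, take 3.1 kcal/mol off its reaction energy at M06-2X/def2-TZVP to estimate the one at ωB97M-V/def2-TZVP, with a margin of 0.6 kcal/mol, that span's farthest reach from its median; the margin tells how well the one level can stand in for the other in this class, not how accurate either is. Worked on this step, -12.3 kcal/mol less 3.1 kcal/mol makes -15.4 kcal/mol, against -15.9 kcal/mol at ωB97M-V/def2-TZVP, a gap of 0.5 kcal/mol, inside the margin.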